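Which atoms make up the ring in which the bonds change in `CC(=O)[NH:6][CH:9]=[CH2:2]>>CC(=O)[N@@H+:6]1[CH2:2][CH-:9]1`?

The class of this step gathers steps that start from one molecule, drawn from a public data set and recomputed at one level, in each of which, as here, a carbon-nitrogen bond forms and a carbon-carbon double bond becomes a single bond. The sorting looks at the changing bonds and at which of them share an atom, at nothing beyond in the molecule; the members hold up to 10 non-hydrogen atoms.

What is the starting molecule? It is a neutral secondary amide. Nitrogen N6 carries an acetyl group, one hydrogen and a vinyl group, to which it is joined through C9. C9 bears one hydrogen and is doubly bonded to C2, the terminal methylene carbon with its two hydrogens.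

Which atoms react? They are N6, C9 and C2, the chain that runs from the amide nitrogen to the end of the vinyl group. At the saddle point, these three reacting atoms form the ring.

Which bonds change? N6 and C2 are not joined in the reactant, and N6-C2 forms as a new bond. C9-C2 drops to a single bond.

What is new in the product? It holds a three-membered ring of N6, C2 and C9. N6 now bears a formal positive charge and four bonds, to the acetyl carbon, its hydrogen, C2 and C9. C9 bears a formal negative charge and keeps one hydrogen, and the molecule as drawn stays neutral overall.

In this class one molecule passes through the saddle point; level, geometries and harmonic frequencies: B3LYP-D3(BJ)/def2-SVP; an ideal gas, 298.15 K, 1 atm; barriers count from the minimum at the reactant end of the path. To the electronic barrier are added the changes in zero-point energy and thermal enthalpy and the entropy term, which is minus the temperature times the change in entropy. This step's barrier is 87.2 kcal/mol in electronic energy and 85.5 kcal/mol in free energy: a correction of -1.7 kcal/mol. 77 of this class's steps give a median correction of -1.3 kcal/mol; their middle four fifths span -2.6 kcal/mol to 0.0 kcal/mol; the step told here lies inside that range. For a further step of the class: its electronic barrier less 1.3 kcal/mol, margin 1.3 kcal/mol: enough in at least four of five counted steps. Here: 87.2 kcal/mol less 1.3 kcal/mol leaves 85.9 kcal/mol, against 85.5 kcal/mol computed: 0.4 kcal/mol apart, inside the margin.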